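In `C1C[N+:7]([O-:5])=[CH:6]C1.N#CC[N:9]=[CH2:2]>>N#CC[N:9]1[O:5][N:7]2CCC[C@H:6]2[CH2:2]1`, the bonds that have to be made are C6-C2 and O5-N9. As drawn, from left to right, this step is a 1,3-dipolar cycloaddition of a nitrone to an imine. This way round is one of two ways in which these two partners could add; calculation alone does not settle which way such partners take in an experiment. The nitrone `[O-:5][N+:7]1=[CH:6]CCC1` is a five-membered ring containing N7, which bears a formal positive charge and carries O5, which bears a formal negative charge. N7 is double-bonded to C6, a ring carbon with one hydrogen. The imine `[CH2:2]=[N:9]CC#N` has a methylene end, C2, double-bonded to N9, and N9 carries a cyanomethyl group. The new bond C6-C2 joins the ring carbon of the nitrone to the methylene end of the imine, and the new bond O5-N9 joins the oxygen of the nitrone to the imine nitrogen. C6-N7 drops to a single bond, and C2-N9 drops to a single bond. The product `N#CC[N:9]1[CH2:2][C@@H:6]2CCC[N:7]2[O:5]1` contains a five-membered ring of O5, N7, C6, C2 and N9, fused to the ring of the nitrone along C6-N7. In it, O5 links N7 and N9, the formal charges are gone, and C6 is drawn as a stereocentre. The structures are the gas-phase ones throughout, and a solvent model is laid on them in single-point calculations; one level serves throughout, B3LYP-D3(BJ)/def2-SVP, and the energies are electronic; every barrier is taken from the separated molecules. For this step the calculation gives a barrier of 10.3 kcal/mol in the gas phase and of 12.1 kcal/mol in a conductor-like polarizable continuum model of toluene; that makes a shift of +1.8 kcal/mol. In the class as counted, 63 steps, the median of the shifts is +1.9 kcal/mol, and +1.2 kcal/mol to +2.5 kcal/mol is the span of eight in ten; this step does not belong to those counted and lies within that span; like most steps that carry a note of their own, this step was left out of the count. Turning to a further step of this class, the class's rule gives that step's barrier in the conductor-like model of toluene as the one in the gas phase plus 1.9 kcal/mol; the margin on that is 0.7 kcal/mol, the farthest that the span runs from its median; what the margin covers is the shift's spread among the counted steps, not a model's error. Worked through for this step, 10.3 kcal/mol plus 1.9 kcal/mol equals 12.2 kcal/mol; in the conductor-like model of toluene the calculation finds 12.1 kcal/mol, so that 0.1 kcal/mol lies between the two, inside the margin; with nothing added the gap would be 1.8 kcal/mol.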